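Look at the reactant, `CC(N)[C:2](=O)[CH2:4][CH2:8][NH2:3]`, and find the groups around the reacting atoms. C2 is a ketone carbon. On one side it carries the carbon that holds a methyl group and an amino group, and that side takes no part in what follows. On the other side it is joined to the methylene C4, which is joined to the methylene C8, and C8 ends in the primary amine N3. What has to happen to reach `CC(N)[C:2]([NH2:3])=O` and `[CH2:4]=[CH2:8]`? The bond C2-N3 forms, the bond C4-C2 breaks, and the bond C8-N3 breaks. C4-C8 rises to a double bond and leaves as the small alkene. No hydrogen moves. At the transition state the reacting atoms form a ring of four atoms: C2, C4, C8 and N3.

What would you say with the structures alone before you? A forecaster expected a costly step. It reasoned that a four-centre exchange of saturated bonds without acid or base help should be hard, and that the gas phase should offer no relief for the charge separation it pictured. The forecaster reasoned that N3 would attack C2 and make it tetrahedral, and that this centre would then expel C4. It expected C4-C2 to respond before C8-N3. The forecaster pictured a staged motion, with addition and carbon-carbon cleavage to open and the carbon-nitrogen cleavage to release the alkene afterwards. It thought that the transition state should sit late on the path.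

Now walk the path. Two conventions come with you: bond orders are Wiberg bond orders in the IAO basis, and barriers are counted from the minimum at the reactant end of the path; unless something else is named they are given in electronic energy, in the gas phase, at B3LYP-D3(BJ)/def2-SVP.

Where do the three bonds of the ring stand at a point on the reactant side? In the calculation, 26% into the stretch of the path in which the bonds change, the electronic energy at B3LYP-D3(BJ)/def2-SVP in the gas phase stands at 26.0 kcal/mol above the minimum at the reactant end of the path; C2-N3 is 1.80 Å long (bond order 0.43), C4-C2 is 1.64 Å long (0.87), C8-N3 is 1.49 Å long (0.97).

How high is the top? The path passes over a barrier of 56.9 kcal/mol in electronic energy above the minimum at the reactant end of the path at B3LYP-D3(BJ)/def2-SVP in the gas phase. A single-point energy on the same geometries yields a barrier of 61.0 kcal/mol in electronic energy above the minimum at the reactant end of the path at ωB97M-V/def2-TZVP//B3LYP-D3(BJ)/def2-SVP in the gas phase. On the height, the blind forecast of 62.0 kcal/mol for the barrier in electronic energy above the minimum at the reactant end of the path at B3LYP-D3(BJ)/def2-SVP in the gas phase came out 5.1 kcal/mol too high.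

And where on the path does that top lie? Computed along the same stretch, the transition state lies at 62% of the stretch of the path in which the bonds change. The blind forecast that the transition state would be late does not hold: judged by how far the bond changes have come, the transition state is central.

Next, look at each bond on its own scale of change. For the new bond, C2-N3 reaches half of its change at 41% of the stretch of the path in which the bonds change. For the two bonds of the ring that go, C4-C2 reaches half of its change at 58% of that stretch, and C8-N3 reaches half of its change at 61% of that stretch. Concerning the sequence of those two, the blind forecast that C4-C2 would change before C8-N3 along the path stays open: the calculation does not settle it. As to the way the path is divided, the forecast that the path would run in two stages does not hold: along the path the bonds change in one stage.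

Finally, go to the product side and look at the same three distances once again, now with the amide and the alkene taking their places: 97% into the stretch of the path in which the bonds change, the electronic energy at B3LYP-D3(BJ)/def2-SVP in the gas phase stands at 26.0 kcal/mol above the minimum at the reactant end of the path; C2-N3 is 1.41 Å long (bond order 1.09), C4-C2 is 2.49 Å long (0.03), C8-N3 is 2.36 Å long (0.04).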